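As drawn in `O=c1o[cH:8][cH:7][cH:5][cH:2]1.COC(=O)[C:4](OC(C)=O)=[CH2:6]>>COC(=O)[C@@:4]1(OC(C)=O)[C@H:2]2C(=O)O[C@H:8]([CH:7]=[CH:5]2)[CH2:6]1`, the reacting carbon C2 of the pyrone stands next to the lactone carbonyl carbon of the ring, and the reacting carbon C8 is bonded to the ring oxygen; in the alkene, C4 carries a methyl ester group and an acetoxy group, while C6 is a methylene end. The step drawn here, read from left to right, is a Diels-Alder reaction of a 2-pyrone with an alkene. The pyrone ring runs through C2, C5, C7, C8, the ring oxygen and the lactone carbonyl carbon, which bears the carbonyl oxygen; written with localised double bonds, it has them at C2-C5 and C7-C8. The alkene has its carbon-carbon double bond at C4-C6. The product side holds a single molecule, a bicyclic lactone. The new bonds are C2-C4 and C8-C6, and no bond breaks as drawn. C2-C5 drops to a single bond. C7-C8 drops to a single bond. C4-C6 drops to a single bond. C5-C7 rises to a double bond. C2 and C8 are the bridgehead carbons of the product, joined by three bridges of two atoms each: the lactone carbonyl carbon with the ring oxygen, C5 with C7, and C4 with C6. C4 is bonded to the methyl ester carbon, the acetoxy oxygen, C2 and C6. C2 bears one hydrogen, and C8 bears one hydrogen. C6 is a methylene group between C4 and C8. The drawing specifies the configuration at C2, C4 and C8. The energies are electronic, in the gas phase; both levels are run on one set of geometries, from B3LYP-D3(BJ)/def2-SVP; a reaction energy is the difference between the separate, relaxed molecules of the two sides. From B3LYP-D3(BJ)/def2-SVP to B3LYP-D3(BJ)/def2-TZVP this step's reaction energy goes from -26.5 kcal/mol to -18.9 kcal/mol: the reaction energy shifts by +7.6 kcal/mol. Among the 317 steps counted for this class, the same change of level shifts the reaction energy by +7.0 kcal/mol in the median, by +6.2 kcal/mol to +8.4 kcal/mol in eight of ten; among those counted, this step lies inside that span. With a further step of this class in hand, the reaction energy at B3LYP-D3(BJ)/def2-TZVP is estimated as the one at B3LYP-D3(BJ)/def2-SVP plus 7.0 kcal/mol, give or take 1.4 kcal/mol, that span's farthest reach from its median; it is the shift's spread that the margin measures: how near either level comes to the true value is another matter. Applied to this step, the rule turns -26.5 kcal/mol into -19.5 kcal/mol (plus 7.0 kcal/mol); at B3LYP-D3(BJ)/def2-TZVP the calculation gives -18.9 kcal/mol; 0.6 kcal/mol apart, inside the margin. On the same geometries the more reliable ωB97M-V/def2-TZVP gives this step a reaction energy of -31.7 kcal/mol.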